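`C[N:2]1C[C:9](O)=[CH:7]N[C:8]1=O`

Question: what does the exchange of a methyl group on C9 for a hydroxy group do to the barrier of this ring contraction, and what differs at the two transition states?

Both reactants are six-membered cyclic ureas. The hydroxy member is `C[N:2]1C[C:9](O)=[CH:7]N[C:8]1=O` and the methyl member is `C[C:9]1=[CH:7]N[C:8](=O)[N:2](C)C1`. In each, N2 bears a methyl group and is bonded to the carbonyl carbon C8, and C9 is joined to C7 by a double bond. C7 carries the ring nitrogen that still has its hydrogen. The varied group sits directly on C9, an atom that takes on a new bond. In the step, written for the hydroxy member as `C[N:2]1C[C:9](O)=[CH:7]N[C:8]1=O>>C[N:2]1C[C:9]1(O)[CH:7]1N[C:8]1=O`, N2-C8 breaks, N2-C9 forms and C8-C7 forms. The products therefore hold two three-membered rings joined by the C9-C7 bond, which drops to a single bond. The reacting atoms make a ring of four atoms at the transition state.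

The forecaster reasoned that a hydroxy group on C9 would push electron density toward C7 and leave C9 carbonyl-like. It reasoned that this polarity should suit the addition of N2 to C9 and of C7 to C8. The methyl group was thought to give only weak help to positive character developing at C9. The forecaster mistakenly expected a contact between the hydroxy group and the ring carbonyl to stabilise the reactant and take back part of the advantage; the two groups lie across the ring from each other, too far apart for such a contact. The forecaster expected the hydroxy member to have the lower barrier by a moderate margin.

As to conventions, energies are given in electronic energy at ωB97M-V/def2-TZVP//B3LYP-D3(BJ)/def2-SVP in the gas phase, unless something else is named, and a barrier is counted from the minimum at the reactant end of the path. On the order of the two members, the blind forecast that the hydroxy member would have the lower barrier holds: the barrier in electronic energy above the minimum at the reactant end of the path at ωB97M-V/def2-TZVP//B3LYP-D3(BJ)/def2-SVP in the gas phase for the methyl member, 109.3 kcal/mol, is higher than that for the hydroxy member, 103.7 kcal/mol. From one member to the other, the barrier in electronic energy above the minimum at the reactant end of the path at ωB97M-V/def2-TZVP//B3LYP-D3(BJ)/def2-SVP in the gas phase of the hydroxy member lies 5.6 kcal/mol below that of the methyl member. On the size of the gap, the blind forecast of 4.0 kcal/mol for the gap by which the hydroxy member would lie below the other, both barriers taken in electronic energy above the minimum at the reactant end of the path at ωB97M-V/def2-TZVP//B3LYP-D3(BJ)/def2-SVP in the gas phase, came out 1.6 kcal/mol too small, which counts as a hit.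

Now the transition states, bond by bond; bond orders are Wiberg bond orders in the IAO basis, at B3LYP-D3(BJ)/def2-SVP. The varied group stands on C9. The bond to ask about there is N2-C9, and the calculation gives that N2-C9 at the transition state of the hydroxy member, 1.85 Å, is longer than that bond at the transition state of the methyl member, 1.76 Å. Next comes the carbon-carbon closure, where C8-C7 at the transition state of the hydroxy member, 1.53 Å, is shorter than that bond at the transition state of the methyl member, 1.60 Å, and the share of its change in bond order that C8-C7 has made at the transition state of the hydroxy member, 86%, is larger than that at the transition state of the methyl member, 72%. For the breaking amide bond the calculation finds that the share of its change in bond order that N2-C8 has made at the transition state of the hydroxy member, 57%, is larger than that at the transition state of the methyl member, 44%. Within each member, at the transition state of the hydroxy member, C8-C7 is further along than N2-C8, and at the transition state of the methyl member, C8-C7 is further along than N2-C8. On the place along the path, the transition state of the hydroxy member is late, and the transition state of the methyl member is central. At the product end the calculation gives that the reaction energy in electronic energy between the minima at the two ends of the path at ωB97M-V/def2-TZVP//B3LYP-D3(BJ)/def2-SVP in the gas phase for the methyl member, 71.0 kcal/mol, is higher than that for the hydroxy member, 67.3 kcal/mol.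

Which length at the transition state goes with the lower barrier?

In this pair the lower barrier in electronic energy above the minimum at the reactant end of the path at ωB97M-V/def2-TZVP//B3LYP-D3(BJ)/def2-SVP in the gas phase goes with the longer N2-C8 distance at the transition state.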